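Bonds to account for in `FC(F)(F)O/[CH:5]=[CH:6]/[CH2:4][S:8][C:3]#[N:1]>>FC(F)(F)O[C@@H:5]([N:1]=[C:3]=[S:8])[CH:6]=[CH2:4]`: N1-C5 has to be made and S8-C4 has to be broken.

The step drawn here, read from left to right, is a [3,3]-sigmatropic rearrangement of an allylic cyanate or thiocyanate to an isocyanate or isothiocyanate.

The reactant is an open chain. S8 links the methylene carbon C4 to C3, the carbon of the cyano group, and N1 is the nitrogen at the end of that group. C4 is attached to C6, and C6 is joined to C5 by a double bond drawn trans, with C4 on one end and the trifluoromethoxy oxygen on the other. C5 and C6 each carry one hydrogen. In the product, C5 holds four different partners: hydrogen, the trifluoromethoxy oxygen, N1 and C6. It is a stereocentre, drawn with one configuration. C6-C5 drops to a single bond. C4-C6 rises to a double bond, and C4 is now the terminal methylene end of a vinyl group. C3-S8 rises to a double bond, while N1-C3, drawn triple in the reactant, is drawn double in the product. N1, C3 and S8 now make up the isothiocyanate group on C5. At the saddle point the reacting atoms form a ring of six atoms.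

A solvent model enters by single points alone, on the geometries optimised in the gas phase; as its zero a barrier has the reactant at its lowest located minimum; every barrier here is an electronic energy at B3LYP-D3(BJ)/def2-SVP. From a conductor-like polarizable continuum model of acetonitrile to the SMD (solvation model based on density) continuum model of acetonitrile this step's barrier goes from 19.2 kcal/mol to 18.2 kcal/mol, and the shift is -1.0 kcal/mol. With 384 steps of this class counted, a median shift of -0.7 kcal/mol is found, and a span of -1.3 kcal/mol to -0.3 kcal/mol for eight of ten; this step, itself counted, lies within that span. Should a further step of the class come up, to get the barrier in the SMD model of acetonitrile, take 0.7 kcal/mol off the one in the conductor-like model of acetonitrile, the margin being 0.6 kcal/mol (so far does the span reach from its median); no error of a continuum model is in that margin, only the spread of the shift; more than half of the median shift is margin here (0.6 kcal/mol of 0.7 kcal/mol): the direction carries to a further step, the size much less so. Worked through for this step, 19.2 kcal/mol less 0.7 kcal/mol equals 18.5 kcal/mol, while the SMD model of acetonitrile gives 18.2 kcal/mol; the two lie 0.3 kcal/mol apart, inside the margin; without the 0.7 kcal/mol of the rule the gap is 1.0 kcal/mol. On the same geometries the more reliable ωB97M-V/def2-TZVP puts this step's gas-phase barrier 8.7 kcal/mol higher than B3LYP-D3(BJ)/def2-SVP does.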